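The forecaster could see the two drawn ends of the step, the list of bonds that change, and the method and medium to be used; it could see no energy, no distance and no bond order. The reactant `CC1OC[CH2:6][O:1]1` is a five-membered ring with two oxygen atoms, a methyl group on the carbon between them, and two methylene groups. One of these methylene carbons is C6, which is bonded to the ring oxygen O1 and carries H6a and H6b. In the step `CC1OC[CH2:6][O:1]1>>C[C@@H]1OC[C-:6]=[O+:1]1.[H][H]` both hydrogens leave this one carbon. C6-H6b breaks, C6-H6a breaks, and H6b-H6a forms, which gives `[H][H]` beside `C[C@@H]1OC[C-:6]=[O+:1]1`. In that product C6 is drawn with a negative formal charge and O1 with a positive one. C6, H6a and H6b are the three reacting atoms, and they make up a three-membered ring at the transition state.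

The forecaster reasoned that two carbon-hydrogen bonds are given up while a single new bond between the hydrogens is made. It reasoned that the two hydrogens must be brought toward each other from their separate places on a tetrahedral carbon. On both counts the climb should be costly. The forecaster thought that a lone pair on O1 could begin to support C6 as the hydrogens depart, and it expected this to take something off the barrier. The forecaster judged that the product would lie high above the ring it comes from, so that the transition state should be late. For the two breaking bonds it expected unequal stretching. The forecaster pictured H6b as moving toward its partner while still partly held by carbon, and it pictured H6a as largely detached and receiving the incoming hydrogen. C6-H6a should therefore be the more stretched of the two, and C6-H6b should stay closer to a bonded distance.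

The geometry comes before the energies. The two bonds start alike, with C6-H6b measuring 1.10 Å at the reactant end of the path and C6-H6a measuring 1.10 Å. At the saddle point the calculation gives 0.96 Å for H6b-H6a and 1.26 Å for C6-H6b and 1.80 Å for C6-H6a at the transition state. For the electronic side a convention is needed: by bond order is meant the Wiberg bond order in the IAO basis, by charge the IAO charge, at B3LYP-D3(BJ)/def2-SVP. On that measure, the bond order of C6-H6b at the transition state, 0.57, is larger than that of C6-H6a, 0.48. The calculation also gives H6b-H6a with a bond order of 0.38 at the transition state and O1-C6 with a bond order of 1.25. The charges separate the two hydrogens, with H6b with a charge of 0.15 e and H6a with a charge of -0.07 e. Averaged over the ring of reacting atoms, the three forming and breaking bonds have made 43% of their change in bond order on average. As for the course of the path, the path has a single stage.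

The energies need their own convention: barriers are counted from the minimum at the reactant end of the path; unless something else is named they are given in electronic energy, in the gas phase, at ωB97M-V/def2-TZVP//B3LYP-D3(BJ)/def2-SVP. The calculation gives a barrier of 87.3 kcal/mol in electronic energy above the minimum at the reactant end of the path at ωB97M-V/def2-TZVP//B3LYP-D3(BJ)/def2-SVP in the gas phase. For the step as a whole it gives a reaction energy of 68.8 kcal/mol in electronic energy between the minima at the two ends of the path at ωB97M-V/def2-TZVP//B3LYP-D3(BJ)/def2-SVP in the gas phase.

The guesses can now be taken one by one. On the height of the climb, the blind forecast of 86.0 kcal/mol for the barrier in electronic energy above the minimum at the reactant end of the path at ωB97M-V/def2-TZVP//B3LYP-D3(BJ)/def2-SVP in the gas phase came out 1.3 kcal/mol too low, which counts as a hit. On the hydrogen that was pictured as still held by carbon, the blind forecast of 1.30 Å for C6-H6b at the transition state came out 0.04 Å too long, which counts as a hit. On the other hydrogen, the forecast of 1.55 Å for C6-H6a came out 0.25 Å too short. On the place of the saddle point along the path, the blind forecast that the transition state would be late does not hold: the transition state is central.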